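Start with what sits around the reacting atoms. In `COC(=O)[N-:3][N+:5](C)=[CH2:8]` the nitrogen N3 carries a formal negative charge and a methoxycarbonyl group. Its neighbour N5 carries the positive charge and a methyl group, and is drawn with a double bond to the methylene carbon C8. In `Cl[C:7]#[CH:2]` the carbon C7 bears chlorine and C2 bears only hydrogen. The product `COC(=O)[N:3]1[N:5](C)[CH2:8][C:7](Cl)=[CH:2]1` is a five-membered ring. To get there, C8-C7 forms and N3-C2 forms, while C8-N5 drops to a single bond and C7-C2 drops to a double bond.

The forecaster reasoned that the ester group spreads the negative charge of N3 into its carbonyl. It reasoned that this would steady the charged partner and push the barrier up somewhat. Chlorine was expected to help the alkyne along a little. For the energy released, the forecaster argued that trading the triple bond and the charged pi system for two sigma bonds should pay off strongly, and that the lost stabilisation of the charged partner would take some of that back.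

How high is the climb? As a convention, barriers are counted from the separated molecules; unless something else is named they are given in electronic energy, in the gas phase, at ωB97M-V/def2-TZVP//B3LYP-D3(BJ)/def2-SVP. For this saddle point the calculation finds a 9.1 kcal/mol barrier in electronic energy above the separated molecules at ωB97M-V/def2-TZVP//B3LYP-D3(BJ)/def2-SVP in the gas phase. On the height of the climb, the blind forecast of 14.0 kcal/mol for the barrier in electronic energy above the separated molecules at ωB97M-V/def2-TZVP//B3LYP-D3(BJ)/def2-SVP in the gas phase lies 4.9 kcal/mol over the calculated value. The other side of the step shows a -68.0 kcal/mol reaction energy in electronic energy between the separate, relaxed molecules of the two sides at ωB97M-V/def2-TZVP//B3LYP-D3(BJ)/def2-SVP in the gas phase. The blind forecast of -48.0 kcal/mol for the reaction energy in electronic energy between the separate, relaxed molecules of the two sides at ωB97M-V/def2-TZVP//B3LYP-D3(BJ)/def2-SVP in the gas phase lies 20.0 kcal/mol over the calculated value.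

That one saddle point can be quoted in other kinds of energy. With vibrations at rest included, going from electronic energy to electronic energy with zero-point energy at B3LYP-D3(BJ)/def2-SVP in the gas phase moves the barrier, counted from the separated molecules, by 0.8 kcal/mol, which counts as about the same. The enthalpy of activation is the heat content of the transition state minus that of the starting materials, thermal motion included. Here going from electronic energy to enthalpy at B3LYP-D3(BJ)/def2-SVP in the gas phase moves the barrier, counted from the separated molecules, by 0.3 kcal/mol, which counts as about the same. The step to free energy is another matter: going from electronic energy to free energy (harmonic, 1 atm) at B3LYP-D3(BJ)/def2-SVP in the gas phase raises the barrier, counted from the separated molecules, by 11.7 kcal/mol. With the low modes handled differently, going from electronic energy to free energy (low modes after Grimme, 1 atm) at B3LYP-D3(BJ)/def2-SVP in the gas phase raises the barrier, counted from the separated molecules, by 12.1 kcal/mol. Changing the standard state as well, one arrives at a 19.0 kcal/mol barrier in free energy (harmonic, 1 M) above the separated molecules at ωB97M-V/def2-TZVP//B3LYP-D3(BJ)/def2-SVP in the gas phase.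

From where is all this counted? The two partners can also meet in a complex ahead of the saddle point, and from that zero the computed result is a 13.7 kcal/mol barrier in electronic energy above the complex of the two partners at ωB97M-V/def2-TZVP//B3LYP-D3(BJ)/def2-SVP in the gas phase.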